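`O=[N+]([O-])[C:3]1=[C:8](C(F)(F)F)[C@@H:10]2[C:7](Cl)=[CH:4][C@H:11]1[CH2:9][CH2:1]2`

Take the two bonds C11-C9 and C10-C1 and find them in the reaction as drawn: `O=[N+]([O-])[C:3]1=[C:8](C(F)(F)F)[C@@H:10]2[C:7](Cl)=[CH:4][C@H:11]1[CH2:9][CH2:1]2>>O=[N+]([O-])[c:3]1[cH:11][cH:4][c:7](Cl)[cH:10][c:8]1C(F)(F)F.[CH2:1]=[CH2:9]`. The step drawn here, read from left to right, is a retro-Diels-Alder loss of an alkene from a bicyclooctadiene to an arene.

What do you have on the left? You have one molecule with two bridgehead carbons, C10 and C11, and each of them carries one hydrogen. Three two-carbon bridges join these bridgeheads, and any two bridges close a six-membered ring with them. Which bridges are they? One is the double bond C3=C8: C3 bears the nitro group and is bonded to C11, while C8 bears the trifluoromethyl group and is bonded to C10. The second is the double bond C4=C7: C7 bears the chlorine and is bonded to C10, while C4 bears a hydrogen and is bonded to C11. The third is saturated, with two methylene groups: C1 on C10 and C9 on C11.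

And on the right? You now have two molecules. One is ethene, made of C1 and C9. The other is a benzene ring with the atoms C3, C11, C4, C7, C10 and C8 in that order, so the nitro and trifluoromethyl groups stand on neighbouring carbons and the chlorine stands opposite the nitro group.

What is gone, and what is new? C11-C9 and C10-C1 break, and no two atoms that are unbonded on the left are bonded on the right. C1-C9 rises to a double bond.

Each reaction energy is taken between the separate, relaxed molecules of the two sides; the energies are electronic, in the gas phase; both levels are run on one set of geometries, from B3LYP-D3(BJ)/def2-SVP. This step's reaction energy reads -4.5 kcal/mol at B3LYP/def2-SVP and 3.2 kcal/mol at B3LYP-D3(BJ)/def2-SVP; the shift is +7.7 kcal/mol; the reaction energy's sign turns between the two levels. Over 174 counted steps of this class, the shift has its median at +8.0 kcal/mol; +7.2 kcal/mol to +9.3 kcal/mol holds eight of ten; this step is among those counted and lies inside that span. As to a further step of the class, the reaction energy at B3LYP-D3(BJ)/def2-SVP is estimated as the one at B3LYP/def2-SVP plus 8.0 kcal/mol, with a margin of 1.3 kcal/mol (how far that span reaches from its median); the margin tells how well the one level can stand in for the other in this class, not how accurate either is. This step by the rule: -4.5 kcal/mol plus 8.0 kcal/mol comes to 3.5 kcal/mol, against 3.2 kcal/mol at B3LYP-D3(BJ)/def2-SVP; the two values lie 0.3 kcal/mol apart, inside the margin; taken over unchanged, the value at B3LYP/def2-SVP would lie 7.7 kcal/mol from the one at B3LYP-D3(BJ)/def2-SVP.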